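Two peroxy acids meet one alkene, `c1cc([CH:3]=[CH2:4])cs1`, in which C3 carries the thiophene ring and C4 is a methylene end. The isopropyl member is drawn as `c1cc([CH:3]=[CH2:4])cs1.CC(C)[C:7](=[O:2])[O:9][OH:8]>>c1cc([C@H:3]2[CH2:4][O:8]2)cs1.CC(C)[C:7]([OH:2])=[O:9]`, and the pentafluorophenyl member as `c1cc([CH:3]=[CH2:4])cs1.Fc1c(F)c(F)c([C:7](=[O:2])[O:9][OH:8])c(F)c1F>>c1cc([C@@H:3]2[CH2:4][O:8]2)cs1.Fc1c(F)c(F)c([C:7]([OH:2])=[O:9])c(F)c1F`. The epoxides are drawn as mirror images, but each peroxy acid gives both enantiomers. In each acid O8 carries H8 and is bonded to O9, and O9 is bonded to C7, which also carries the carbonyl oxygen O2. Three bonds form, C4-O8, C3-O8 and H8-O2, and two break, O8-H8 and O8-O9. C4-C3 drops to a single bond, C7-O2 drops to a single bond, and O9-C7 rises to a double bond. The one change is the group on C7, isopropyl in one member and pentafluorophenyl in the other. C7 keeps all its neighbours, and it stands next to O2 and O9, two atoms that gain or lose a bond.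

The forecaster reasoned that the electrophilicity of the peroxide oxygen would depend on how strongly the acyl group would withdraw electron density. The forecaster thought that the isopropyl group would leave O8 relatively rich in electrons. It expected the pentafluorophenyl group to withdraw strongly through its five fluorine atoms. It argued that this pull would polarize the weak O8-O9 bond and would stabilize carboxylate character building up on O9. The forecaster reasoned that the thienyl substituent would make the alkene a nucleophilic partner and that this would sharpen the response to the change. The forecaster concluded that the pentafluorophenyl member would have the lower barrier and that the gap between the two would be clear.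

The setting, unless another is named: electronic energy, ωB97M-V/def2-TZVP//B3LYP-D3(BJ)/def2-SVP, the gas phase; a barrier is measured from the separated molecules. The blind forecast that the pentafluorophenyl member would have the lower barrier holds: the barrier in electronic energy above the separated molecules at ωB97M-V/def2-TZVP//B3LYP-D3(BJ)/def2-SVP in the gas phase for the pentafluorophenyl member, 19.8 kcal/mol, is lower than that for the isopropyl member, 25.3 kcal/mol. On the size of the gap, the blind forecast of 3.5 kcal/mol for the gap by which the pentafluorophenyl member would lie below the other, both barriers taken in electronic energy above the separated molecules at ωB97M-V/def2-TZVP//B3LYP-D3(BJ)/def2-SVP in the gas phase, came out 2.0 kcal/mol too small, which counts as a hit. In the calculation, the barrier in electronic energy above the separated molecules at ωB97M-V/def2-TZVP//B3LYP-D3(BJ)/def2-SVP in the gas phase of the pentafluorophenyl member lies 5.5 kcal/mol below that of the isopropyl member.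

For the saddle points, the bond orders are of Wiberg's kind, in the IAO basis and the charges are IAO charges, at B3LYP-D3(BJ)/def2-SVP. The transition state is early in both members. The isopropyl member shows 1.92 Å for C4-O8 and 2.36 Å for C3-O8 and 1.68 Å for H8-O2 and 1.00 Å for O8-H8 and 1.83 Å for O8-O9 at the transition state of the isopropyl member. The pentafluorophenyl member shows 1.98 Å for C4-O8 and 2.38 Å for C3-O8 and 1.75 Å for H8-O2 and 1.00 Å for O8-H8 and 1.80 Å for O8-O9 at the transition state of the pentafluorophenyl member.

O2 is bonded to C7. The next bond to ask about is H8-O2. The optimised structures give this comparison: H8-O2 at the transition state of the isopropyl member, 1.68 Å, is shorter than that bond at the transition state of the pentafluorophenyl member, 1.75 Å. On O2 itself, the charge on O2 at the transition state of the isopropyl member, -0.51 e, is more negative than that at the transition state of the pentafluorophenyl member, -0.48 e. At the transition state of the isopropyl member, H8-O2 is less advanced than O8-O9, and at the transition state of the pentafluorophenyl member, O8-O9 is further along than H8-O2. H8-O2 and O8-H8 are about equally far along at the transition state of the pentafluorophenyl member.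

Elsewhere in the reacting core, the two members are about the same in the C3-O8 distance, the O8-H8 distance, the O8-O9 distance, the charge on C4, the charge on C3, the charge on O8, the charge on H8 and the charge on O9, all at the transition state. Where the step ends, the reaction energy in electronic energy between the separate, relaxed molecules of the two sides at ωB97M-V/def2-TZVP//B3LYP-D3(BJ)/def2-SVP in the gas phase for the pentafluorophenyl member, -49.1 kcal/mol, is lower than that for the isopropyl member, -47.3 kcal/mol.

The alkene takes up O8 through C4-O8 and C3-O8. C4-O8 is further along than C3-O8 at the transition state of the isopropyl member, and at the transition state of the pentafluorophenyl member, C3-O8 is less advanced than C4-O8. C4-O8 at the transition state of the pentafluorophenyl member, 1.98 Å, is longer than that bond at the transition state of the isopropyl member, 1.92 Å. How does that distance go with the barrier in this pair?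

In this pair the lower barrier in electronic energy above the separated molecules at ωB97M-V/def2-TZVP//B3LYP-D3(BJ)/def2-SVP in the gas phase goes with the longer C4-O8 distance at the transition state.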